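`C[N:6]1[CH2:2][C@@H:3](C(F)(F)F)[C:5]1=O>>C[N:6]=[C:5]=O.FC(F)(F)[CH:3]=[CH2:2]`

`CC(C)(C)[C@@H:3]1[CH2:2][N:6](C)[C:5]1=O>>C[N:6]=[C:5]=O.CC(C)(C)[CH:3]=[CH2:2]`

Read from left to right, both reactions drawn here are of one class: each is a [2+2] cycloreversion of a beta-lactam to an alkene and an isocyanate.

The single change between the two structures is the group on C3: a trifluoromethyl group in the trifluoromethyl member, a tert-butyl group in the tert-butyl member. Each reactant is a four-membered ring of one nitrogen and three carbons, with a methyl group on the nitrogen and a carbonyl oxygen on one ring carbon. Within the ring, N6 is bonded to C2 and to the carbonyl carbon C5; C2 is a methylene carbon; and C3, which bears one hydrogen, links C2 to C5. In both reactions two ring bonds break, C3-C5 and C2-N6. C3-C2 rises to a double bond, and N6-C5 rises to a double bond. The carbon that bears the changed group is itself an atom that loses a bond, so the group sits on a reacting atom, and its own bond to the ring stays intact. The ring parts into two molecules. N6 and C5, with the methyl group and the oxygen, form methyl isocyanate, the product common to both reactions. C2 and C3 form a terminal alkene, with C2 as its methylene end and the changed group on its other carbon.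

A barrier means, for both members, the height above the reactant at its lowest located minimum; two barriers that lie 1.0 kcal/mol or less apart count as too close to call; all barriers here come from one level, B3LYP-D3(BJ)/def2-SVP, in the gas phase; one set of geometries, from B3LYP-D3(BJ)/def2-SVP, serves both kinds of energy, and the harmonic frequencies come from there too; the free energies are for 298.15 K, each molecule taken as an ideal gas at 1 atm.

For the trifluoromethyl member the barrier in electronic energy is 58.9 kcal/mol, for the tert-butyl member it is 59.6 kcal/mol, a gap of 0.7 kcal/mol: too close to call.

The barriers in free energy are 54.1 kcal/mol for the trifluoromethyl member and 56.2 kcal/mol for the tert-butyl member: the trifluoromethyl member has the lower barrier, by 2.1 kcal/mol.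

The barriers move by -4.8 kcal/mol for the trifluoromethyl member and by -3.4 kcal/mol for the tert-butyl member between electronic energy and free energy; the gap, the tert-butyl member's barrier less the trifluoromethyl member's, goes from +0.7 kcal/mol to +2.1 kcal/mol: a move of 1.4 kcal/mol.

Across 41 counted pairs of 32 reactions in this class, barriers move by 4.2 kcal/mol in the median, gaps by 0.6 kcal/mol, each taken without its sign; in eight of ten pairs the gap moves by 1.0 kcal/mol at most; of the 12 pairs whose gap is called in electronic energy, the order in free energy is the same in 8, the reverse in none and too close to call in 4; this pair is among those counted.

For a further pair of this class, the gap in electronic energy stands for the gap in free energy, give or take 1.0 kcal/mol in eight cases of ten; against a gap's 0.6 kcal/mol, a barrier's own median move is 4.2 kcal/mol: twice as much or more; how true the harmonic treatment is lies outside these numbers.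

This pair's own move of the gap, 1.4 kcal/mol, lies beyond the 1.0 kcal/mol that covers eight cases of ten; in electronic energy the two are too close to call; in free energy the trifluoromethyl member has the lower barrier.

How often such an estimate holds was counted on some computed cases of the class; for further cases it may hold less often.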